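`C1CCC(/[N:7]=[CH:5]/[CH:3]=[N+:6]=[N-:2])C1`

A cyclopentyl group sits on N7, the imine nitrogen, and next to N7 come C5 and C3, each carrying one hydrogen, in the step `C1CCC(/[N:7]=[CH:5]/[CH:3]=[N+:6]=[N-:2])C1>>C1CCC([n:7]2[n:2][n:6][cH:3][cH:5]2)C1`. The step drawn here, read from left to right, is a ring closure of an alpha-diazoimine to a 1,2,3-triazole. N7 is double-bonded to C5, and C5 is singly bonded to C3. C3 is the carbon of the diazo group, with N6 at its centre and N2 at its terminus. N6 bears the formal positive charge and N2 the formal negative charge, and N2 carries no substituent. Read along the chain, N7, C5, C3, N6 and N2 make five atoms, with N7 and N2 at the two ends. N7-N2 forms, and this one new bond joins those ends. With the ring written in alternating single and double bonds, N7-C5 and C3-N6 each drop to a single bond and C5-C3 rises to a double bond. The product is a neutral five-membered ring of three nitrogens and two carbons. N7 now has three neighbours, the cyclopentyl group, C5 and N2, and N2 sits between N7 and N6. Electronic energies in the gas phase, barriers from the reactant at its lowest located minimum; both levels on geometries from B3LYP-D3(BJ)/def2-SVP. 11.3 kcal/mol at M06-2X/def2-TZVP, 9.0 kcal/mol at ωB97M-V/def2-TZVP: this step's barrier moves by -2.3 kcal/mol between the two. That move has a median of -2.4 kcal/mol in its class (80 steps computed alike) and runs from -3.0 kcal/mol to -1.9 kcal/mol in eight of ten: this step lies inside that span. What carries over to a next step computed alike is the barrier at M06-2X/def2-TZVP plus the class's median, with an allowance of 0.6 kcal/mol, as an estimate of the barrier at ωB97M-V/def2-TZVP: eight of ten or more of the counted steps lay inside. If nothing is added, this step's barrier at M06-2X/def2-TZVP is 2.3 kcal/mol off the one at ωB97M-V/def2-TZVP; the sum with the median, 8.9 kcal/mol, is 0.1 kcal/mol off, within the allowance. This step does not belong to the 80 steps counted.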